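`C[C:6](=O)[CH2:9][CH:8](ON)[NH2:7]`

Bond ledger for this step: C6-N7 forms, C6-C9 breaks, N7-C8 breaks, and C8-C9 rises to a double bond. The whole thing in one line is `C[C:6](=O)[CH2:9][CH:8](ON)[NH2:7]>>C[C:6](=O)[NH2:7].NO[CH:8]=[CH2:9]`.

Reading the reactant `C[C:6](=O)[CH2:9][CH:8](ON)[NH2:7]`: C6 is the carbonyl carbon and carries a methyl group. C9 is the methylene next to it. C8 is the carbon beyond that, holding the amino nitrogen N7 and the aminooxy group. The chain C6, C9, C8, N7 is linked as drawn. The amino group ends up on the carbonyl carbon, giving `C[C:6]([NH2:7])=O`, and the two carbons left over leave as the vinyl ether `[CH2:9]=[CH:8]ON`. At the saddle point the reacting atoms C6, C9, C8 and N7 form a ring of four atoms.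

Note to self on how the numbers were obtained. The saddle point and the minima on both sides were optimised at B3LYP-D3(BJ)/def2-SVP, and every other level is a single point on those structures. Convention for what comes next: the level is B3LYP-D3(BJ)/def2-SVP in the gas phase and the energies are given in electronic energy, unless something else is named; a barrier is counted from the minimum at the reactant end of the path.

Questions to keep open while reading on. How high is the climb to this four-atom ring? How far does the number differ when the same structures are evaluated at the other levels?

Barriers, taken one level after another, starting from the geometry's own: the barrier in electronic energy above the minimum at the reactant end of the path in the gas phase, always with the saddle point and the minima on both sides as optimised at B3LYP-D3(BJ)/def2-SVP, comes to 62.0 kcal/mol at B3LYP-D3(BJ)/def2-SVP, 62.0 kcal/mol at B3LYP/def2-SVP, 66.2 kcal/mol at M06-2X/def2-TZVP and 65.6 kcal/mol at ωB97M-V/def2-TZVP.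

Reaction energies, same order of levels. For the geometry's own level the computed value is a 3.3 kcal/mol reaction energy in electronic energy between the minima at the two ends of the path at B3LYP-D3(BJ)/def2-SVP in the gas phase. With the dispersion term left off I have a 1.3 kcal/mol reaction energy in electronic energy between the minima at the two ends of the path at B3LYP/def2-SVP//B3LYP-D3(BJ)/def2-SVP in the gas phase. Next comes a 5.2 kcal/mol reaction energy in electronic energy between the minima at the two ends of the path at M06-2X/def2-TZVP//B3LYP-D3(BJ)/def2-SVP in the gas phase. The fourth entry is a 5.7 kcal/mol reaction energy in electronic energy between the minima at the two ends of the path at ωB97M-V/def2-TZVP//B3LYP-D3(BJ)/def2-SVP in the gas phase.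

Now the shifts of the barrier against the geometry's own level, same order again. To begin, going from B3LYP-D3(BJ)/def2-SVP to B3LYP/def2-SVP//B3LYP-D3(BJ)/def2-SVP, in electronic energy in the gas phase, moves the barrier, counted from the minimum at the reactant end of the path, by 0.0 kcal/mol, which counts as about the same. Then, going from B3LYP-D3(BJ)/def2-SVP to M06-2X/def2-TZVP//B3LYP-D3(BJ)/def2-SVP, in electronic energy in the gas phase, raises the barrier, counted from the minimum at the reactant end of the path, by 4.2 kcal/mol. Finally, going from B3LYP-D3(BJ)/def2-SVP to ωB97M-V/def2-TZVP//B3LYP-D3(BJ)/def2-SVP, in electronic energy in the gas phase, raises the barrier, counted from the minimum at the reactant end of the path, by 3.6 kcal/mol.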